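What exactly sits on the atoms that are going to react? The step as drawn is `C[C@H:3]1[CH:4]=[C:6](C2OCCO2)[CH2:8][N:1]=[N:5]1>>C/[CH:3]=[CH:4]/[C:6](C1OCCO1)=[CH2:8].[N:1]#[N:5]`. The left side is one molecule built around a six-membered ring that holds two neighbouring nitrogen atoms joined by a double bond. C3 is bonded to N5 and carries a methyl group and one hydrogen. C8 is bonded to N1 and is a methylene end, with two hydrogens and no other group. C4 carries one hydrogen and is joined to C6 by the ring's carbon-carbon double bond. C6 bears an acetal group, a saturated ring with two oxygen atoms. C6 is also bonded to C8, so the acetal group stands next to the methylene end.

Which bonds have to change? Two bonds break and none forms: C3-N5 breaks and C8-N1 breaks. C3-C4 rises to a double bond, and so does C6-C8. C4-C6 drops to a single bond, and N1-N5 ends as the triple bond of dinitrogen.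

The step drawn here, read from left to right, is a retro-Diels-Alder loss of dinitrogen from a 3,6-dihydropyridazine to a diene.

What could be said before any calculation? The forecaster judged a ring of this kind to be fragile, and it guessed a barrier from that. The forecaster reasoned that the step should run strongly downhill. It argued that dinitrogen would be an exceptionally stable fragment to lose and that the four carbons would gain full conjugation. It concluded that so strongly downhill a step would have an early transition state resembling the reactant. The forecaster thought that stretching C3-N5 would build up partial positive or radical-like character at C3, and it reasoned that the methyl group would stabilise that character. The acetal group was thought to offer C8 no electronic help. The forecaster concluded that C3-N5 would lengthen ahead of C8-N1 within one continuous stage, with no intermediate.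

Each of these claims needs a number of its own, and each number needs a stated meaning. For the energies, unless something else is named, an energy here is an electronic energy at B3LYP-D3(BJ)/def2-SVP in the gas phase, and a barrier is counted from the minimum at the reactant end of the path. By bond order is meant the Wiberg bond order in the IAO basis, by charge the IAO charge.

Where do the two carbon-nitrogen bonds stand as the energy nears its summit? At 25% of the stretch of the path in which the bonds change the electronic energy at B3LYP-D3(BJ)/def2-SVP in the gas phase is 8.8 kcal/mol above the minimum at the reactant end of the path, with C3-N5 at 1.85 Å (bond order 0.58), C8-N1 at 1.78 Å (0.63).

Is that the saddle itself, or only a point close to it? The transition state comes at 27% of the stretch of the path in which the bonds change. On the place of the saddle, the blind forecast that the transition state would be early holds: judged by how far the bond changes have come, the transition state is early.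

How high is the saddle, then? The calculation gives a barrier in electronic energy above the minimum at the reactant end of the path at B3LYP-D3(BJ)/def2-SVP in the gas phase that comes to 8.8 kcal/mol. Beside it stands a barrier in electronic energy above the minimum at the reactant end of the path at ωB97M-V/def2-TZVP//B3LYP-D3(BJ)/def2-SVP in the gas phase that comes to 12.4 kcal/mol. The blind forecast of 27.0 kcal/mol for the barrier in electronic energy above the minimum at the reactant end of the path at B3LYP-D3(BJ)/def2-SVP in the gas phase came out 18.2 kcal/mol too high.

Do the two carbon-nitrogen bonds part one after the other, or at one stroke? A single geometry cannot settle that, so the place to look is where each bond passes through the middle of its change. C3-N5 reaches half of its change at 33% of the stretch of the path in which the bonds change, and C8-N1 reaches half of its change at 35% of that stretch. At the saddle, the comparison can be made directly: C3-N5 and C8-N1 are about equally far along at the transition state. The blind forecast that C3-N5 would change before C8-N1 along the path does not hold: along the path C3-N5 and C8-N1 change together.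

Does anything interrupt the path, an intermediate or a plateau? As for its shape, the forecast that the path would run in one stage holds: the path runs in one stage.

What is left to inspect is the far end of the stretch. How much of the two carbon-nitrogen bonds remains there? At 97% of the stretch of the path in which the bonds change the electronic energy at B3LYP-D3(BJ)/def2-SVP in the gas phase is 20.6 kcal/mol below the minimum at the reactant end of the path, with C3-N5 at 2.50 Å (bond order 0.05), C8-N1 at 2.55 Å (0.05). At 97% of that stretch the path is not yet at its end: the energy there lies 11.0 kcal/mol above the minimum at the product end of the path. The step as a whole carries a reaction energy of -31.6 kcal/mol in electronic energy between the minima at the two ends of the path at B3LYP-D3(BJ)/def2-SVP in the gas phase.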